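At the reactant end of the path no bond has started to change, and the two molecules are still separate, as on the left of this reaction: `[CH:6]#[N+:3][O-:9].C[N:5]=[CH2:7]>>C[N:5]1[CH:6]=[N:3][O:9][CH2:7]1`. The step drawn here, read from left to right, is a 1,3-dipolar cycloaddition of a nitrile oxide to an imine.

As a synthetic chemist, I start by walking along each molecule. The nitrile oxide `[CH:6]#[N+:3][O-:9]` is a short chain of three heavy atoms, C6, N3 and O9. C6 carries one hydrogen and is tied to N3 by a triple bond. N3 carries a formal plus charge and holds O9 by a single line, and O9 carries a formal minus charge. That hydrogen is the only substituent on this partner, so the carbon end is as bare as a nitrile oxide can be.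

The imine `[CH2:7]=[N:5]C` is just as plain. N5 bears a methyl group and is double-bonded to C7, and C7 bears two hydrogens, which makes it a methylene end. The methyl group is the only carbon substituent on either partner. No ring, halogen or carbonyl group sits on or next to any of the reacting atoms.

Now the bookkeeping. C6-N5 forms, so the carbon end of the nitrile oxide ends up on the imine nitrogen. O9-C7 forms, so the oxygen end ends up on the methylene carbon. Those are the two new bonds, and nothing drawn on the left is lost altogether. C6-N3 drops to a double bond. N5-C7 drops to a single bond. N3 and O9 stay joined by a single line on both sides of the drawing, while the two formal charges are gone on the right.

The product `C[N:5]1[CH:6]=[N:3][O:9][CH2:7]1` is a neutral five-membered ring of two carbons and three heteroatoms. Going round it, O9 is tied to N3, N3 is double-bonded to C6, C6 is tied to N5, N5 is tied to C7, and C7 closes back to O9. C6 keeps its hydrogen, C7 keeps its two hydrogens, and N5 keeps its methyl group, which is the one carbon outside the ring.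

Between the two ends lies the saddle point, where the reacting atoms form a ring of five atoms. How far have C6-N5 and O9-C7 come by then?

How far a bond has come means the share that it has made of its change in Wiberg bond order between the path's two ends; energies are electronic, at B3LYP-D3(BJ)/def2-SVP, in the gas phase, counted from the complex of the two partners. 13.4 kcal/mol is the barrier, -36.5 kcal/mol the reaction energy. The saddle point has C6-N5 at 2.01 Å (bond order 0.35) and O9-C7 at 2.51 Å (bond order 0.16). 23%: so far, on the mean, the two forming bonds have come at the saddle point; over 35 steps of the class, computed alike, the median is 24%, and the middle eight tenths run from 20% to 27%: this step lies inside that span. These steps split at their median reaction energy, -33.2 kcal/mol: the more downhill half has its saddle points at a median of 23%, the other half at 25%: in this class the bonds have come less far at the saddle points of the more downhill steps; this step is of the more downhill half. Beside two other classes computed alike, from the most downhill on, each with its median reaction energy and the median of how far the bonds have come at its saddle points: a 1,3-dipolar cycloaddition of a nitrile sulfide to a nitrile, 55 steps: -51.7 kcal/mol, 20%; this step's class, 35 steps: -33.2 kcal/mol, 24%; a loss of carbon monoxide from a furan-2,3-dione to an alpha-oxoketene, 307 steps: +19.0 kcal/mol, 68%. A next step of this step's class has 4 points to allow for around the class's median: eight of ten or more of its steps keep within that; less far the more downhill that next step is.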